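In the reactant `CC[N+:1](=[CH2:3])[C-:4](C#N)[C:6](C#N)=[O:2]`, N1 carries a formal positive charge, an ethyl group and a double bond to the methylene end C3. Next to it, C4 carries the formal negative charge and a cyano group, and it is bonded to C6, which holds a second cyano group and the carbonyl oxygen O2. The product as drawn is `CC[N:1]1[CH2:3][O:2][C:6](C#N)=[C:4]1C#N`. It holds a five-membered ring with one nitrogen and one oxygen, and it carries no formal charges. The drawing demands one new sigma bond: C3-O2 forms and closes the ring. N1-C3 drops to a single bond, C6-O2 drops to a single bond, and C4-C6 rises to a double bond. Both cyano groups and the ethyl group stay on the atoms that held them.

As drawn, from left to right, this step is a ring closure of an acyl azomethine ylide to a 4-oxazoline.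

How high is the saddle point between these two structures? Does its height change with the kind of energy, and from which point is it counted? Where does the path end?

Energies are given in electronic energy at ωB97M-V/def2-TZVP//B3LYP-D3(BJ)/def2-SVP in the gas phase and a barrier is counted from the reactant at its lowest located minimum, unless something else is named. For the saddle point of this step, the calculation finds a barrier that comes to 9.2 kcal/mol above the reactant at its lowest located minimum, in electronic energy at ωB97M-V/def2-TZVP//B3LYP-D3(BJ)/def2-SVP in the gas phase. This is one of several numbers that belong to the same saddle point, and the bare electronic energy is where the series of kinds of energy begins. The next entry brings in the zero-point energy, with a barrier that comes to 9.0 kcal/mol above the reactant at its lowest located minimum, in electronic energy with zero-point energy at ωB97M-V/def2-TZVP//B3LYP-D3(BJ)/def2-SVP in the gas phase. The enthalpy of activation is the enthalpy of the transition state minus that of the reactant, with the thermal terms included. For this quantity the computed path has a barrier that comes to 8.6 kcal/mol above the reactant at its lowest located minimum, in enthalpy at ωB97M-V/def2-TZVP//B3LYP-D3(BJ)/def2-SVP in the gas phase. Free energy in the harmonic treatment comes to a barrier that comes to 9.4 kcal/mol above the reactant at its lowest located minimum, in free energy (harmonic, 1 atm) at ωB97M-V/def2-TZVP//B3LYP-D3(BJ)/def2-SVP in the gas phase. With the low modes treated after Grimme, the step shows a barrier that comes to 9.3 kcal/mol above the reactant at its lowest located minimum, in free energy (low modes after Grimme, 1 atm) at ωB97M-V/def2-TZVP//B3LYP-D3(BJ)/def2-SVP in the gas phase. The standard state is the remaining setting. The harmonic treatment then yields a barrier that comes to 9.4 kcal/mol above the reactant at its lowest located minimum, in free energy (harmonic, 1 M) at ωB97M-V/def2-TZVP//B3LYP-D3(BJ)/def2-SVP in the gas phase, and the treatment after Grimme yields a barrier that comes to 9.3 kcal/mol above the reactant at its lowest located minimum, in free energy (low modes after Grimme, 1 M) at ωB97M-V/def2-TZVP//B3LYP-D3(BJ)/def2-SVP in the gas phase.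

The starting point of the count is a separate matter. One molecule closes on itself here, so the count involves one species and the two ends of one path. The reactant at its lowest located minimum is one zero, and the minimum at the reactant end of the path is a second. From this second zero, the step shows a barrier that comes to 9.2 kcal/mol above the minimum at the reactant end of the path, in electronic energy at ωB97M-V/def2-TZVP//B3LYP-D3(BJ)/def2-SVP in the gas phase.

What remains is the end of the path. The step has a -6.0 kcal/mol reaction energy between the minima at the two ends of the path, in electronic energy at ωB97M-V/def2-TZVP//B3LYP-D3(BJ)/def2-SVP in the gas phase. It also has a -1.7 kcal/mol reaction energy between the minima at the two ends of the path, in electronic energy at B3LYP-D3(BJ)/def2-SVP in the gas phase.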